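`N[C:9](O)=[O:3].C[C:4](C)=[NH:8]`

Which bonds have to be made and broken here, and between which of the labelled atoms C4, O3, N8 and C9? Read them off the drawing: `N[C:9](O)=[O:3].C[C:4](C)=[NH:8]>>C[C:4]1(C)[O:3][C:9](N)(O)[NH:8]1`. In this step, as in every member of its class, a carbon-nitrogen bond forms, a carbon-oxygen bond forms, a carbon-nitrogen double bond becomes a single bond and a carbon-oxygen double bond becomes a single bond; the members are steps that start from two molecules, all from a public data set and recomputed here. In the steps of one class the same bonds change and the same ones share an atom; the members have at most 9 non-hydrogen atoms.

What are the two molecules? On the left you have carbamic acid: its carbon C9 bears an amino group and a hydroxyl group and is double-bonded to O3. Its partner is the imine of acetone: C4 bears two methyl groups and is double-bonded to N8, and N8 carries one hydrogen. Which atoms meet? The imine nitrogen N8 meets the acid carbon C9, and the new bond N8-C9 forms. The acid oxygen O3 meets the imine carbon C4, and the new bond C4-O3 forms. And what is broken? Outright, nothing: C9-O3 drops to a single bond and C4-N8 drops to a single bond. What do you get? One molecule with a new four-membered ring, running C4, O3, C9, N8. C4 now bears two methyl groups, O3 and N8; C9 bears the amino group, the hydroxyl group, O3 and N8; N8 bears its hydrogen and links C4 to C9.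

One level throughout, B3LYP-D3(BJ)/def2-SVP, gas phase, geometries and harmonic frequencies included; in this class two molecules meet at the saddle point; each barrier is taken from the separated molecules. Vibrations keep half a quantum each even at absolute zero: the zero-point energy; its change on the way to the saddle point goes into the barrier. With zero-point energy the barrier of this step reads 48.9 kcal/mol, in electronic energy 48.0 kcal/mol: they differ by the correction, +0.9 kcal/mol. Counted over 46 of the class's steps, the correction has a median of +1.6 kcal/mol; the middle four fifths reach from +0.9 kcal/mol to +2.3 kcal/mol; the step told here lies at the lower end of that range. To estimate a further step of this class, add 1.6 kcal/mol to its electronic barrier and expect to be within 0.7 kcal/mol, as for at least four in five counted steps. Here: 48.0 kcal/mol plus 1.6 kcal/mol makes 49.6 kcal/mol, against 48.9 kcal/mol computed: 0.7 kcal/mol apart, inside the margin.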